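As drawn: `CCC[C:3]1=[C:6](OC)[CH2:2][C:9](=O)[O:5][CH2:1]1>>CCC[C:3]([C:6](OC)=[CH2:2])=[CH2:1].O=[C:9]=[O:5]`. On the left, C3 carries a propyl chain and C6 a methoxy group, and these two carbons share the ring double bond. C2 and C1 are plain methylene carbons, C2 next to C6 and C1 next to C3. C9 is the carbonyl carbon, bonded to C2 on one side and to the ring oxygen O5 on the other, and O5 links on to C1. The reactant is a cyclic ester, its six-membered ring holding one oxygen. Note to self on what happens: C2-C9 breaks and C1-O5 breaks, which opens the ring and sends C9 off with both its oxygens as carbon dioxide, where O5-C9 rises to a double bond. The other fragment is an open-chain diene: C2-C6 rises to a double bond, C3-C1 rises to a double bond, C6-C3 drops to a single bond, and C2 and C1 are now terminal methylene ends. The numbers of 45 reactions of our own computing, each, as drawn, a retro-hetero-Diels-Alder loss of carbon dioxide from a 3,6-dihydro-2-pyranone to a diene, stand together on a card (a summary in numbers, counted over reactions of one class) of this reaction's class; all of them start from a 3,6-dihydro-2-pyranone with groups at positions 4 and 5, neither of them an aryl or hetaryl group; they have 9 to 12 non-hydrogen atoms in all. Energies are electronic energies at ωB97M-V/def2-TZVP//B3LYP-D3(BJ)/def2-SVP in the gas phase; a barrier counts from the minimum at the reactant end of the path. The card's barriers: median 45.3 kcal/mol; eight in ten from 36.4 kcal/mol to 50.5 kcal/mol. The card checks itself: one member is left out and estimated by the median of the rest, and so each in turn; the mean miss is 3.3 kcal/mol, and 58% of the members are met within two kcal/mol. The card's estimate for this reaction, made without it, comes to 45.4 kcal/mol. Computed, this reaction's barrier comes to 33.1 kcal/mol. The range of eight in ten of the card's barriers has this one under its lower end. The estimate is 12.3 kcal/mol too high; this miss is larger than the card's mean error, 3.3 kcal/mol. At the saddle point, C2-C9 spans 1.69 Å to 1.80 Å over the card's middle eight tenths, is estimated at 1.75 Å and calculated at 1.67 Å; C1-O5 spans 2.14 Å to 2.22 Å over the card's middle eight tenths, is estimated at 2.18 Å and calculated at 2.19 Å.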